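`c1cc(C2CCC2)c[n:1]c1.[CH2:4]1[O:3][O:5]1`

Start with what sits around the reacting atoms. N1 is the pyridine nitrogen, and both of its ring neighbours carry only hydrogen. The cyclobutyl group stands meta to N1. The partner is the parent dioxirane: C4 carries two hydrogens and is tied to both O3 and O5, and O3 is tied to O5. The reaction as drawn is `c1cc(C2CCC2)c[n:1]c1.[CH2:4]1[O:3][O:5]1>>c1cc(C2CCC2)c[n+:1]([O-:3])c1.[CH2:4]=[O:5]`. The step drawn here, read from left to right, is an oxidation of a pyridine at nitrogen to its N-oxide by a dioxirane. Reading the two sides, N1-O3 forms, O3-O5 and O3-C4 break, and O5-C4 rises to a double bond in formaldehyde.

The forecaster reasoned that the nitrogen would push into the weak O3-O5 bond from the back side. It expected O3-O5 to change ahead of N1-O3, and it expected O3-C4 to give way only past the barrier. The forecaster judged that a weak peroxide going over to the products should release a great deal of energy, and that this should put the transition state early. The forecaster pictured a single passage, with the ring opening and formaldehyde leaving in one sweep behind the saddle. The forecaster guessed a height for the barrier too.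

Now to the calculation. The setting, unless another is named: electronic energy, B3LYP-D3(BJ)/def2-SVP, the gas phase, with a barrier measured from the complex of the two partners. The bond orders are of Wiberg's kind, in the IAO basis. The atom to watch is O3, and the bonds to look at are N1-O3, O3-O5 and O3-C4. The point at 1% of the stretch of the path in which the bonds change has an electronic energy at B3LYP-D3(BJ)/def2-SVP in the gas phase of 7.8 kcal/mol above the complex of the two partners, with 2.23 Å for N1-O3 (bond order 0.09), 1.56 Å for O3-O5 (0.88), 1.37 Å for O3-C4 (0.97).

Where does the transition state lie? The transition state comes at 45% of the stretch of the path in which the bonds change. What does O3 have around it at that point? The point at 45% of the stretch of the path in which the bonds change has an electronic energy at B3LYP-D3(BJ)/def2-SVP in the gas phase of 15.9 kcal/mol above the complex of the two partners, with 1.78 Å for N1-O3 (bond order 0.51), 1.94 Å for O3-O5 (0.45), 1.45 Å for O3-C4 (0.84).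

How high is the climb? The calculation gives a barrier of 24.5 kcal/mol above the complex of the two partners, in electronic energy at ωB97M-V/def2-TZVP//B3LYP-D3(BJ)/def2-SVP in the gas phase. On the path's own energies the figure is a barrier of 15.9 kcal/mol above the complex of the two partners, in electronic energy at B3LYP-D3(BJ)/def2-SVP in the gas phase. The blind forecast of 12.0 kcal/mol for the barrier in electronic energy above the complex of the two partners at B3LYP-D3(BJ)/def2-SVP in the gas phase came out 3.9 kcal/mol too low.

How far have the bonds come at the saddle? The blind forecast that the transition state would be early holds: early or late is judged here by the bond orders: on average the three forming and breaking bonds have come 37% of their way at the transition state (early under 40%, late over 60%), which makes it early; the place on the way, in per cent of the stretch, is a second measure.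

Do the bonds at O3 change together or one after the other? Along the path O3-O5 changes before O3-C4. In figures, O3-O5 has made half of its change by 41% of the stretch of the path in which the bonds change, and O3-C4 has made half of its change by 69% of that stretch. On the sequence of N1-O3 and O3-O5, the blind forecast that O3-O5 would change before N1-O3 along the path has the numbers leaning in its favour: the bond orders at the transition state put O3-O5 ahead in the share of its change made, though the lead is not wide enough on every measure for a firm call. The forecast that the path would run in one stage holds: along the path the bonds change in one stage.

Then O3-C4 is the bond to look at. The point at 96% of the stretch of the path in which the bonds change has an electronic energy at B3LYP-D3(BJ)/def2-SVP in the gas phase of 22.2 kcal/mol below the complex of the two partners, with 1.28 Å for N1-O3 (bond order 1.22), 2.45 Å for O3-O5 (0.06), 1.96 Å for O3-C4 (0.21). At 96% of that stretch the path is not yet at its end: the energy there lies 16.2 kcal/mol above the minimum at the product end of the path. The step has a reaction energy that comes to -38.4 kcal/mol between the minima at the two ends of the path, in electronic energy at B3LYP-D3(BJ)/def2-SVP in the gas phase. B3LYP-D3(BJ)/def2-SVP puts this step's reaction energy too low: on the same geometries ωB97M-V/def2-TZVP gives -31.3 kcal/mol.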